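Here is the step, and let your eye go to what sits on the reacting atoms: `C[CH:7]=[N+:9]=[N-:5].COC(=O)[CH:4]=[C:6](C)C>>COC(=O)[C@@H:4]1[N:5]=[N:9][C@@H:7](C)[C:6]1(C)C`. What do you see in the first molecule? C7 carries a methyl group and a hydrogen, and it is bonded to N9, which in turn is bonded to the terminal nitrogen N5. In the second molecule, C4 carries a hydrogen and the ester group, and C6, its partner in the double bond, carries two methyl groups. As drawn, from left to right, this step is a 1,3-dipolar cycloaddition of a diazo compound to an alkene.

Which bonds change? C7-C6 forms and N5-C4 forms, so the carbon with the methyl group and one hydrogen ends up joined to the carbon with two methyl groups, and the terminal nitrogen ends up on the carbon with the ester group. C7-N9 drops to a single bond, and so does C6-C4.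

You are looking at one saddle point today. It and the minima on both sides were optimised at B3LYP-D3(BJ)/def2-SVP, in the gas phase, and at that saddle point the reacting atoms form a ring of five atoms. Every other level you meet here is a single point on those geometries.

So what is open? How high is the barrier at each level, and how far apart do the levels put it? What does each level give for the reaction energy?

You need the convention now: barriers are counted from the separated molecules; unless something else is named they are given in electronic energy, in the gas phase, at B3LYP-D3(BJ)/def2-SVP. Start where the geometry was found, and the calculation has a 10.4 kcal/mol barrier in electronic energy above the separated molecules at B3LYP-D3(BJ)/def2-SVP in the gas phase. Now change the basis set alone, and you read a 12.8 kcal/mol barrier in electronic energy above the separated molecules at B3LYP-D3(BJ)/def2-TZVP//B3LYP-D3(BJ)/def2-SVP in the gas phase. What stands at the next level? There the calculation arrives at a 20.0 kcal/mol barrier in electronic energy above the separated molecules at B3LYP/def2-SVP//B3LYP-D3(BJ)/def2-SVP in the gas phase. Change the basis set once more, and the computed value is an 18.9 kcal/mol barrier in electronic energy above the separated molecules at B3LYP/6-31G(d)//B3LYP-D3(BJ)/def2-SVP in the gas phase. Keep that basis set and take another functional, and you have an 11.4 kcal/mol barrier in electronic energy above the separated molecules at M06-2X/6-31G(d)//B3LYP-D3(BJ)/def2-SVP in the gas phase.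

Now the other end of the step: what lies between the two sides of the reaction? Start again where the geometry was found, with a reaction energy in electronic energy between the separate, relaxed molecules of the two sides at B3LYP-D3(BJ)/def2-SVP in the gas phase that comes to -27.5 kcal/mol. The change of basis set brings a reaction energy in electronic energy between the separate, relaxed molecules of the two sides at B3LYP-D3(BJ)/def2-TZVP//B3LYP-D3(BJ)/def2-SVP in the gas phase that comes to -23.1 kcal/mol. Then comes a reaction energy in electronic energy between the separate, relaxed molecules of the two sides at B3LYP/def2-SVP//B3LYP-D3(BJ)/def2-SVP in the gas phase that comes to -18.1 kcal/mol. Next stands a reaction energy in electronic energy between the separate, relaxed molecules of the two sides at B3LYP/6-31G(d)//B3LYP-D3(BJ)/def2-SVP in the gas phase that comes to -21.1 kcal/mol. The series closes with a reaction energy in electronic energy between the separate, relaxed molecules of the two sides at M06-2X/6-31G(d)//B3LYP-D3(BJ)/def2-SVP in the gas phase that comes to -37.9 kcal/mol.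

How far does a barrier stand from the one at the geometry's own level? Take the levels in the same order, and keep your eye on the sign of each shift. Going from B3LYP-D3(BJ)/def2-SVP to B3LYP-D3(BJ)/def2-TZVP//B3LYP-D3(BJ)/def2-SVP, in electronic energy in the gas phase, raises the barrier, counted from the separated molecules, by 2.4 kcal/mol. For the next level, going from B3LYP-D3(BJ)/def2-SVP to B3LYP/def2-SVP//B3LYP-D3(BJ)/def2-SVP, in electronic energy in the gas phase, raises the barrier, counted from the separated molecules, by 9.6 kcal/mol. And for the level after that, going from B3LYP-D3(BJ)/def2-SVP to B3LYP/6-31G(d)//B3LYP-D3(BJ)/def2-SVP, in electronic energy in the gas phase, raises the barrier, counted from the separated molecules, by 8.5 kcal/mol. Outside that comparison, ωB97M-V/def2-TZVP, which benchmarks usually find more accurate, gives this step a barrier of 13.3 kcal/mol and a reaction energy of -35.5 kcal/mol on the same geometries.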